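What bonds change in `CC(C)(C)[C:5]1=[C:2](C)[CH2:6][C:3](=[O:1])[CH2:9]1>>CC(C)(C)[C:5]([C:2](C)=[CH2:6])=[CH2:9].[C-:3]#[O+:1]`, and what barrier does this step have in two kinds of calculation on one set of geometries?

The bonds to be broken are C9-C3 and C6-C3; what has to be made is a double bond at C9-C5, a double bond at C2-C6 and a triple bond at C3-O1, each between atoms that are already joined. The step drawn here, read from left to right, is a cheletropic loss of carbon monoxide from a cyclic ketone to a diene.

Look at the reactant. It is a ring ketone of five atoms, running C3, C6, C2, C5, C9 and back to C3. C3 is the carbonyl carbon, and O1 is its double-bonded oxygen. Its two ring neighbours, C6 and C9, are methylene carbons, each bearing two hydrogens and nothing else. The ring's carbon-carbon double bond lies between C5 and C2. C5 bears a tert-butyl group and C2 bears a methyl group, and each keeps that group through the step as drawn. The reactant carries no formal charges.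

Now the changes, all in the same step. C3 loses both of its ring bonds, and O1 is then its only partner. C5-C2 drops to a single bond, while C9-C5 and C2-C6 each rise to a double bond. The ring is gone, and no pair of atoms that was apart in the reactant is joined. The new hydrocarbon, `[CH2:6]=[C:2](C)[C:5](=[CH2:9])C(C)(C)C`, is an open-chain diene in which C9 and C6 are methylene ends. The other product, `[C-:3]#[O+:1]`, is carbon monoxide, drawn with a triple bond, a formal negative charge on C3 and a formal positive charge on O1.

Electronic energies in the gas phase, barriers from the reactant at its lowest located minimum; both levels on geometries from B3LYP-D3(BJ)/def2-SVP. The barrier of this step: 60.0 kcal/mol at B3LYP/def2-SVP; 58.2 kcal/mol at B3LYP-D3(BJ)/def2-SVP; the move, -1.8 kcal/mol. Its class, 378 steps computed alike, has a median of -1.1 kcal/mol for that change, with eight of ten from -1.8 kcal/mol to -0.6 kcal/mol: this step lies at the lower edge of that span. Add the class's median to a barrier at B3LYP/def2-SVP: in eight of ten or more of these steps the sum lay within 0.7 kcal/mol of the barrier at B3LYP-D3(BJ)/def2-SVP; on a next step of the class allow for as much. Tried on this step: 58.9 kcal/mol expected, 58.2 kcal/mol found at B3LYP-D3(BJ)/def2-SVP: off by 0.7 kcal/mol, inside the allowance.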